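In `c1n[cH:2][n:7][n:8][cH:9]1.C[C:5]#[C:4]Br>>C[c:5]1[cH:9]cn[cH:2][c:4]1Br.[N:8]#[N:7]`, C9-C5 and C2-C4 have to form, and C9-N8 and N7-C2 have to break. The step drawn here, read from left to right, is a Diels-Alder reaction of a triazine or pyridazine with an alkyne in which dinitrogen leaves in the same kinetic step. From the saddle point the path followed at this level leads down to the aromatic ring and dinitrogen and passes the bicyclic adduct's geometry without stopping at a minimum.

Partner A is `c1[cH:9][n:8][n:7][cH:2]n1`, which bears C2, N7, N8 and C9, and partner B is `C[C:5]#[C:4]Br`, which bears C4 and C5. The ring of partner A holds six atoms, three of them nitrogen. N7 and N8 are bonded to each other, C2 stands next to N7 and C9 next to N8, and each of these two carbons bears a hydrogen. Partner B carries a bromine on C4 and a methyl group on C5, and a triple bond joins these two carbons. The product ring, as drawn, holds six atoms, one of them nitrogen, and the bromine and the methyl group stand on neighbouring ring carbons.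

The two ends of the triple bond carry different groups. Do C2-C4 and C9-C5 close at one pace, and what do the two ring bonds to nitrogen do meanwhile?

How long are these four bonds at the transition state? The optimised structure has C9-C5 at 2.25 Å and C2-C4 at 2.18 Å and C9-N8 at 1.37 Å and N7-C2 at 1.38 Å at the transition state. The ring bonds that must go begin with a C9-N8 distance of 1.33 Å at the reactant end of the path and an N7-C2 distance of 1.33 Å.

How far has each pair come? Bond orders are Wiberg bond orders in the IAO basis and charges are IAO charges, at B3LYP-D3(BJ)/def2-SVP. The bond order of C9-C5 at the transition state, 0.30, and that of C2-C4, 0.33, are about the same, and the bond order of C9-N8 at the transition state, 1.28, and that of N7-C2, 1.24, are about the same.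

Where between reactant and product does this structure lie? The four forming and breaking bonds have made 19% of their change in bond order on average at the transition state, and the saddle point is early.

Does one pair change ahead of the other? Within the pairs, along the path C2-C4 and C9-C5 change together, and along the path C9-N8 and N7-C2 change together. Between them, along the path C9-N8 lags behind C2-C4, and along the path C9-C5 changes before N7-C2. The path runs in two stages through a single transition state, with no minimum between them.

What moves in the motion across the saddle point? The structure has a single imaginary frequency of 454i cm-1. C2-C4 makes up 54% of the stretching of the four forming and breaking bonds in the imaginary mode, and C9-C5 makes up 44% of the stretching of the four forming and breaking bonds in the imaginary mode.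

Which partner gives electrons? Partner B has given up 0.03 e of charge at the transition state, and partner A has taken up 0.03 e of charge at the transition state. Energies come next. The level is ωB97M-V/def2-TZVP//B3LYP-D3(BJ)/def2-SVP in the gas phase, the energies are given in electronic energy and a barrier is counted from the separated molecules, unless something else is named. Among the frontier orbitals, the gap from the HOMO of partner B to the LUMO of partner A at B3LYP-D3(BJ)/def2-SVP, 4.6 eV, is smaller than the gap from the HOMO of partner A to the LUMO of partner B at B3LYP-D3(BJ)/def2-SVP, 7.0 eV.

What does it cost to bend each partner into shape? The electronic distortion energy of partner A at B3LYP-D3(BJ)/def2-SVP in the gas phase, 19.4 kcal/mol, is larger than that of partner B, 16.0 kcal/mol. The bent partners then meet with an electronic interaction energy of -13.9 kcal/mol between the two distorted partners at the transition state at B3LYP-D3(BJ)/def2-SVP in the gas phase.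

How high is the barrier? The calculation gives a barrier of 25.1 kcal/mol in electronic energy above the separated molecules at ωB97M-V/def2-TZVP//B3LYP-D3(BJ)/def2-SVP in the gas phase.

Where does the step end? It ends with a -106.2 kcal/mol reaction energy in electronic energy between the separate, relaxed molecules of the two sides at ωB97M-V/def2-TZVP//B3LYP-D3(BJ)/def2-SVP in the gas phase.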